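`OC[c:5]1nc[cH:8][n:9][n:1]1.FC(F)(F)c1ccc([C:3]#[CH:4])cc1`

As drawn, a hydroxymethyl group sits on C5 of the ring and a hydrogen on C8, while C3 of the alkyne carries a phenyl ring with a trifluoromethyl group para to the alkyne and C4 carries a hydrogen: `OC[c:5]1nc[cH:8][n:9][n:1]1.FC(F)(F)c1ccc([C:3]#[CH:4])cc1>>OC[c:5]1nc[cH:8][c:3](-c2ccc(C(F)(F)F)cc2)[cH:4]1.[N:9]#[N:1]`. The step drawn here, read from left to right, is a Diels-Alder reaction of a triazine or pyridazine with an alkyne in which dinitrogen leaves in the same kinetic step. From the saddle point the path followed at this level leads down to the aromatic ring and dinitrogen; at the bicyclic adduct's geometry, far below the saddle point, it crosses a nearly flat shelf, falling only a little, without stopping at a minimum: on this path cycloaddition and loss of dinitrogen are one step. One reactant, `OC[c:5]1nc[cH:8][n:9][n:1]1`, is a triazine. Its ring has six atoms: three nitrogens and three carbons. In that ring N1 and N9 are neighbours, with N1 bonded to C5 and N9 bonded to C8. The third ring nitrogen carries no label; it stands between C5 and an unlabelled ring carbon, which bears a hydrogen and is bonded to C8. The other reactant, `[CH:4]#[C:3]c1ccc(C(F)(F)F)cc1`, is a terminal alkyne with its triple bond between C3 and C4. On the product side stand a pyridine, `OC[c:5]1[cH:4][c:3](-c2ccc(C(F)(F)F)cc2)[cH:8]cn1`, and dinitrogen, `[N:9]#[N:1]`. The pyridine ring has six atoms, one of them nitrogen. New on the product side are two carbon-carbon bonds: C5-C4 forms between the hydroxymethyl-bearing ring carbon and the hydrogen-bearing alkyne carbon, and C8-C3 forms between the ring carbon C8 and the aryl-bearing alkyne carbon. Gone are the ring bonds C5-N1 and N9-C8. N1 and N9 leave the ring as a pair, joined by the triple bond of dinitrogen. C3 and C4 are neighbouring atoms of the pyridine ring, and C3 stands opposite the ring nitrogen, which is bonded to C5. One set of geometries, optimised at B3LYP-D3(BJ)/def2-SVP, serves both levels; reaction energies are differences between the separate, relaxed molecules of the two sides; all energies are electronic energies in the gas phase. For this step the calculation gives a reaction energy of -94.0 kcal/mol at B3LYP/def2-SVP and of -98.0 kcal/mol at B3LYP-D3(BJ)/def2-SVP: the reaction energy shifts by -4.0 kcal/mol. Among the 296 steps counted for this class, the shift has its median at -4.1 kcal/mol; -5.8 kcal/mol to -3.1 kcal/mol holds eight of ten; among those counted, this step lies inside that span. With a further step of this class in hand, take 4.1 kcal/mol off the value at B3LYP/def2-SVP, and the result estimates that step's reaction energy at B3LYP-D3(BJ)/def2-SVP, usually to within 1.7 kcal/mol, as far as that span reaches from the median; the margin is on the shift between the two levels alone, not on how accurate either level is. For this step the rule yields -94.0 kcal/mol less 4.1 kcal/mol, that is -98.1 kcal/mol; at B3LYP-D3(BJ)/def2-SVP the calculation gives -98.0 kcal/mol, a gap of 0.1 kcal/mol, inside the margin; without the median shift the two values lie 4.0 kcal/mol apart.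

How often such an estimate holds was counted on some computed cases of the class; for further cases it may hold less often.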